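`COC[C@@H:5]1[CH2:7][C:2](=O)[CH2:8]1`

C7-C5 and C8-C2 break, C7-C2 rises to a double bond, and C5-C8 rises to a double bond. These four are all the bonds of the ring, and nothing joins atoms that start apart. The whole change, with its atoms labelled, is `COC[C@@H:5]1[CH2:7][C:2](=O)[CH2:8]1>>COC[CH:5]=[CH2:8].O=[C:2]=[CH2:7]`.

The reactant is `COCC1CC(=O)C1`, a ketone whose carbonyl carbon belongs to a four-membered ring of carbon atoms. With its labels it is `COC[C@@H:5]1[CH2:7][C:2](=O)[CH2:8]1`. C2 is the carbonyl carbon and carries the ketone oxygen. Its two ring neighbours, C7 and C8, are both methylene carbons, and each of them is also bonded to C5. C5, opposite C2 in the ring, is a methine carbon and bears the molecule's one substituent, a methoxymethyl group. Neither C7 nor C8 carries any group besides its two hydrogens. The ether oxygen and the methyl group of the substituent stand outside the list of changing bonds.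

One molecule goes in and two come out, and neither product contains a ring. The labels tell the two methylene carbons apart: C7 ends up with C2, and C8 ends up with C5. C2, its oxygen and C7 make up ketene, `[CH2:7]=[C:2]=O`, in which C7 keeps its two hydrogens and C2 keeps the oxygen. C5 and C8 make up the carbon-carbon double bond of methyl allyl ether, `C=CCOC`, labelled `COC[CH:5]=[CH2:8]`. In this product C8 is the terminal methylene carbon and C5 is the inner alkene carbon, still bearing the methoxymethyl group. The ketene carries no part of the substituent.

As drawn, this reaction is a [2+2] cycloreversion of a cyclobutanone to a ketene and an alkene; a card of that class is counted over 32 such reactions that we have computed ourselves, each with a path that joins its two ends; all of them start from a 2-substituted cyclobutanone or a 3-substituted cyclobutanone. Energies are electronic energies at ωB97M-V/def2-TZVP//B3LYP-D3(BJ)/def2-SVP in the gas phase; a barrier counts from the minimum at the reactant end of the path. On the card the middle eight tenths of the barriers run from 49.3 kcal/mol to 58.6 kcal/mol, around a median of 55.2 kcal/mol. As an estimate for a member left out, the median of the others has a mean absolute error of 3.6 kcal/mol; for 41% of the members it lies within two kcal/mol. For this reaction the estimate, the median of the other members, is 55.3 kcal/mol. The barrier from the calculation itself is 51.1 kcal/mol. Against the card's middle eight tenths this barrier lies inside the span. The estimate came out 4.2 kcal/mol too high, a miss larger than the card's mean error of 3.6 kcal/mol. At the saddle point, for C7-C5 the card's middle eight tenths run from 2.46 Å to 2.65 Å, the card's estimate is 2.58 Å, the calculated length 2.58 Å; for C8-C2 the card's middle eight tenths run from 1.68 Å to 1.81 Å, the card's estimate is 1.73 Å, the calculated length 1.69 Å. As judged by how far its bonds have changed, the saddle point is central.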